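`FC(F)[C:2](=[CH2:1])[N-:3][N+:7]#[C:6]c1ccccc1>>FC(F)[C:2]1=[N:3][N:7]=[C:6](c2ccccc2)[CH2:1]1`

`N#Cc1ccc([C:2](=[CH2:1])[N-:3][N+:7]#[C:6]c2ccccc2)cc1>>N#Cc1ccc([C:2]2=[N:3][N:7]=[C:6](c3ccccc3)[CH2:1]2)cc1`

Each of the two reactions drawn here, read from left to right, is a 1,5-electrocyclisation of an N-vinyl nitrile imine.

Single change between the two structures: the group on C2, difluoromethyl in the difluoromethyl member and 4-cyanophenyl in the 4-cyanophenyl member. Everything else is common to both. Each reactant is an open chain. C1, a methylene end, is double-bonded to C2. C2 is bonded to N3, which carries the formal negative charge. N3 is bonded to N7, which carries the formal positive charge. N7 is triple-bonded to C6, and C6 bears a phenyl ring.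

In both members one new bond forms, C6-C1, between the two ends of the chain, and a ring closes. No bond is drawn as breaking. N3-C2 rises to a double bond and C2-C1 drops to a single bond. C6-N7, triple in the reactant, is drawn double in the product.

The changed group sits on C2, which is no end of the new bond: C2 is the atom next to C1, and C1 gains the new bond. In the difluoromethyl member, C2 holds a carbon bearing two fluorines and one hydrogen. In the 4-cyanophenyl member, C2 holds a benzene ring, with the cyano group at the ring position para to that link.

Each product is a neutral five-membered ring with two adjacent nitrogens. C1 ends up as the ring methylene between C2 and C6.

At 1.0 kcal/mol or less a gap counts as too close to call; both media are asked on one set of geometries, optimised in the gas phase; every barrier below is an electronic energy at B3LYP-D3(BJ)/def2-SVP; either member's barrier starts from the reactant at its lowest located minimum.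

In the gas phase the barrier is 18.2 kcal/mol for the difluoromethyl member and 16.7 kcal/mol for the 4-cyanophenyl member; between the two lies a gap of 1.5 kcal/mol, the 4-cyanophenyl member being the lower.

The barriers in a conductor-like polarizable continuum model of toluene are 17.9 kcal/mol for the difluoromethyl member and 16.6 kcal/mol for the 4-cyanophenyl member: the 4-cyanophenyl member has the lower one, by 1.3 kcal/mol.

Set against the gas phase, the conductor-like model of toluene moves the difluoromethyl member's barrier by -0.3 kcal/mol and the 4-cyanophenyl member's by -0.1 kcal/mol; the 4-cyanophenyl member's barrier less the difluoromethyl member's makes a gap of -1.5 kcal/mol before the change and of -1.3 kcal/mol after, a move of 0.2 kcal/mol.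

With 86 pairs of 59 reactions of this class counted, the same change of medium moves a barrier by 0.3 kcal/mol in the median and a pair's gap by 0.2 kcal/mol, sizes without sign; eight of ten gaps move by 0.4 kcal/mol or less; of the 41 pairs whose gap is called in the gas phase, the order is kept in the conductor-like model of toluene by 32, turned round by none and too close to call for 9; this pair is among those counted.

When a further pair of the class is taken up, the gap in the conductor-like model of toluene is usually found within 0.4 kcal/mol of the gap in the gas phase; a single barrier moves further, though by less than twice as much: 0.3 kcal/mol in the median against 0.2 kcal/mol; these numbers leave aside how near the continuum model comes to the truth.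

For this pair the gap's move is 0.2 kcal/mol: within the 0.4 kcal/mol of eight in ten; the 4-cyanophenyl member has the lower barrier in the gas phase and in the conductor-like model of toluene alike: the order holds.

How often such an estimate holds was counted on some computed cases of the class; for further cases it may hold less often.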